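`[Cl:6][C:9][Cl:5].CCOC(=O)C[C:7]#[CH:3]`

Two new bonds have to be made here, C9-C3 and C9-C7, and you can read both off the reaction as drawn: `[Cl:6][C:9][Cl:5].CCOC(=O)C[C:7]#[CH:3]>>CCOC(=O)C[C:7]1=[CH:3][C@:9]1([Cl:6])[Cl:5]`. What do you have on the left? One partner is dichlorocarbene, `[Cl:6][C:9][Cl:5]`, a single carbon, C9, that bears two chlorine atoms, Cl5 and Cl6, and nothing else. The other partner is `C#CCC(=O)OCC`, an ethyl ester that carries a terminal alkyne at the end of its chain. On the right stands `CCOC(=O)CC1=CC1(Cl)Cl`. The step drawn here, read from left to right, is an addition of a singlet carbene to an alkyne (a cyclopropene forms).

So what has to happen, atom by atom? C9 forms a new bond to C3, and C9 forms a new bond to C7: one carbon, two new bonds, both made to the two ends of the same alkyne. Which bond has to break? None: nothing in the drawing comes apart, and every atom of both partners stands in the product. And what becomes of C3-C7? It is drawn triple on the left and double on the right, between the same two atoms. Both chlorine atoms, Cl5 and Cl6, are still on C9 on the right.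

Now look at what the reacting atoms bear. C3 is the terminal carbon of the alkyne, and besides C7 it bears one hydrogen. C7 is the inner alkyne carbon, and it bears a methylene group. That methylene group stands between C7 and the ester group, so the carbonyl carbon is one atom removed from C7. The ethyl group sits on the ester oxygen. You see that the two ends of the alkyne differ as drawn: hydrogen on C3, the methylene group on C7. And C9? It brings its two chlorine atoms.

The product holds a three-membered ring of carbon atoms. Its members are C9, C3 and C7, and the double bond lies between C3 and C7. C9 is a ring carbon with two chlorine atoms on it, C3 keeps its hydrogen, and C7 keeps its methylene group, so the ester chain hangs from the ring at C7.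

How far a bond has come means the share that it has made of its change in Wiberg bond order between the path's two ends; energies are electronic, at B3LYP-D3(BJ)/def2-SVP, in the gas phase, counted from the complex of the two partners. This step's barrier is 4.1 kcal/mol and its reaction energy -67.0 kcal/mol. The saddle point has C9-C3 at 2.57 Å (bond order 0.29) and C9-C7 at 2.09 Å (bond order 0.32). At the saddle point the two forming bonds have come 29% of their way on the mean; its class, 45 steps computed alike, has a median of 26%, with eight of ten from 18% to 31%: this step lies inside that span. These steps split at their median reaction energy, -66.8 kcal/mol: the more downhill half has its saddle points at a median of 26%, the other half at 24%: 2 points apart, the more downhill half the further along, but step by step the tie runs the other way (a correlation of +0.56 between reaction energy and progress): in this class the two halves do not part clearly; this step is of the more downhill half. Beside two other classes computed alike, from the most downhill on, each with its median reaction energy and the median of how far the bonds have come at its saddle points: this step's own class, 45 steps: -66.8 kcal/mol, 26%; 342 steps of the kind a [2+2] cycloaddition of a ketene with a carbonyl compound to a beta-lactone: -30.7 kcal/mol, 34%; 34 steps of the kind a Nazarov cyclisation: -2.8 kcal/mol, 45%. Eight of ten or more of the steps of this step's class keep within 8 points of its median; allow for as much on a next step of the class.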